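Student: How close can somebody come to the transition state of this ring closure who sees the drawn structures and nothing else?

A fair question, and this case lets us go through it item by item. The forecaster could see the two molecules, the product, the list of bonds that change, the level and the medium. It saw no length, no bond order and no energy from the calculation.

Start with what is drawn: `CO/[CH:7]=[CH:5]/[CH:9]=[CH2:4].C/[CH:2]=[CH:6]/C=O>>CO[C@@H:7]1[CH:5]=[CH:9][CH2:4][C@H:2](C)[C@H:6]1C=O`. To fix the names, partner A is `[CH2:4]=[CH:9]/[CH:5]=[CH:7]/OC`, which bears C4, C5, C7 and C9, and partner B is `C/[CH:2]=[CH:6]/C=O`, which bears C2 and C6. C7 carries the methoxy group and C4 is the methylene end of the same chain. C6 carries the aldehyde group and C2 the methyl group. C4-C2 forms and C7-C6 forms, so a ring of six carbon atoms closes in the product, with the methoxy and aldehyde groups on neighbouring ring carbons.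

The forecaster reasoned that the methoxy group pushes electron density along the chain toward C4. It reasoned that the aldehyde group draws density away from C2. The pairing of C4 with C2 was therefore expected to be the stronger contact at the saddle point, with the closer approach. The forecaster thought that the contact of C7 with C6 would stay weak until later on the path, since both carbons carry the polarising groups. The methyl group was thought to be too small to turn this order round. For the energy, the forecaster assumed that the electronic part of the climb would be small for a neutral reaction without a catalyst. It expected the loss of free motion on joining two molecules to add a large penalty on top. The forecaster pictured an early saddle point, and it expected both new bonds to be long there.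

Now the calculation, beginning with geometry. The optimised saddle point, exo with its reacting atoms in a ring of six and the aldehyde carbonyl group s-cis to the C2-C6 double bond, has C4-C2 at 2.01 Å at the transition state. The forecast of 2.15 Å for C4-C2 came out 0.14 Å too long, which counts as a hit. The other new bond appears in the same structure as C7-C6 at 2.75 Å. On this second distance, the forecast of 2.55 Å for C7-C6 came out 0.20 Å too short.

How far have the bonds come? A word on terms: by bond order is meant the Wiberg bond order in the IAO basis, by charge the IAO charge, at B3LYP-D3(BJ)/def2-SVP. In these terms C4-C2 has made 49% of its change in bond order at the transition state, while C7-C6 has made 16% of its change in bond order. Across both, on average the two forming bonds stand at 33% of their change in bond order. As to where on the path the saddle point lies, the blind forecast that the transition state would be early holds: the transition state is early.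

That leaves the height of the climb. The convention: what follows is free energy (low modes after Grimme, 1 M) at ωB97M-V/def2-TZVP on geometries from B3LYP-D3(BJ)/def2-SVP in the gas phase wherever nothing else is named, with each barrier counted from the separated molecules. The two molecules face a barrier of 31.4 kcal/mol in free energy (low modes after Grimme, 1 M) above the separated molecules at ωB97M-V/def2-TZVP//B3LYP-D3(BJ)/def2-SVP in the gas phase. Against that value, the blind forecast of 27.5 kcal/mol for the barrier in free energy (low modes after Grimme, 1 M) above the separated molecules at ωB97M-V/def2-TZVP//B3LYP-D3(BJ)/def2-SVP in the gas phase came out 3.9 kcal/mol too low.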